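`C=CC=[C:4]=[NH+:10][O-:8]>>C=C/C=[C:4]1\[O:8][NH:10]1` is the first reaction, and `[H]/[O+:3]=[C-:11]/[CH:7]=C\C>>CC=[C:7]=[CH:11][OH:3]` is the second reaction. Of the closure of an oxygen onto a cumulated carbon and the shift of a hydrogen from one carbon to the next, which has the higher barrier in electronic energy, and what is left of the gap between them in free energy?

Begin with the first reaction and read its reactant, `C=CC=[C:4]=[NH+:10][O-:8]`, atom by atom. It is an open chain of four carbons that ends in nitrogen and oxygen. A terminal methylene group is double-bonded to a carbon with one hydrogen; a single bond links that carbon to another carbon with one hydrogen; and this one is double-bonded to C4. C4 carries no hydrogen and holds two double bonds, one to the chain and one to N10. N10 bears one hydrogen and a positive formal charge, and its neighbour O8 bears a negative one and ends the chain. Count the bonds to hydrogen: two on the methylene group, one on each of the two carbons next to it, one on N10, five altogether.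

Now the product, `C=C/C=[C:4]1\[O:8][NH:10]1`. C4-O8 forms. N10-C4 drops to a single bond. Nitrogen and oxygen are drawn with a single bond between them on both sides of the arrow. The outcome is a ring of three atoms, one carbon, one oxygen and one nitrogen, joined by a double bond to the chain. Both formal charges are gone, the two carbon-carbon double bonds stand where they stood, and each of the five hydrogens sits on the atom that held it at the start. No bond breaks as drawn. At the saddle point the reacting atoms form a ring of three atoms.

The second reaction starts from `[H]/[O+:3]=[C-:11]/[CH:7]=C\C`, again an open chain, this time with oxygen at one end and a methyl group at the other and with no nitrogen anywhere. O3 bears one hydrogen and a positive formal charge and is double-bonded to C11. C11 has a negative formal charge, no hydrogen, and two neighbours, O3 and C7. C7 carries H7 and is double-bonded to a carbon with one hydrogen, on which the methyl group stands. Count the bonds to hydrogen here as well: one on O3, H7 on C7, one on the next carbon, three in the methyl group, six altogether.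

In the product, `CC=[C:7]=[CH:11][OH:3]`, H7 has changed its carbon. C7-H7 breaks and C11-H7 forms. C11-C7 rises to a double bond, and C11-O3 drops to a single bond. C7, now bare of hydrogen, holds two double bonds, one on each side, and C11 carries the former H7 and a hydroxyl group. The formal charges are gone here too. At the saddle point three of the four named atoms form a ring, and a bond that changes lies outside it.

Going by the drawings alone, the two share several features. Each reactant is a single open chain with a pair of opposite formal charges on neighbouring atoms, each product is neutral and has the same atoms as its reactant, and in each a carbon holding two double bonds stands on one side of the arrow, at the start in the ring closure and at the end in the hydrogen shift. They part in several ways too. The ring closure has a nitrogen, makes a ring and makes one new bond while breaking none; the hydrogen shift has no nitrogen, stays an open chain and trades one bond to hydrogen for another. The chains differ in length and in their end groups as well.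

Sorted by what goes in, what comes out and whether a hydrogen moves, one or more of the bonds that form or break in the second reaction end at a hydrogen atom, in the first reaction none does; both start from one molecule and end as one. The level is ωB97M-V/def2-TZVP on geometries from B3LYP-D3(BJ)/def2-SVP in the gas phase throughout; each barrier is counted from the minimum at the reactant end of the path. Temperature 298.15 K; zero-point and thermal terms from a frequency calculation at B3LYP-D3(BJ)/def2-SVP. For the first reaction, in kcal/mol: 33.0 in electronic energy, 31.1 with zero-point energy, 31.0 as an enthalpy, 31.5 as a free energy (harmonic, 1 atm), 31.4 as a free energy (low modes after Grimme, 1 M). For the second reaction, in kcal/mol: 34.3 in electronic energy, 31.2 with zero-point energy, 31.2 as an enthalpy, 31.2 as a free energy (harmonic, 1 atm), 31.2 as a free energy (low modes after Grimme, 1 M). Moving the standard state from 1 atm to 1 M leaves both free-energy barriers as they are: in each reaction one species goes in and one saddle point comes out. The low modes' treatment after Grimme moves the first reaction's barrier by about -0.2 and the second's by about 0.0 kcal/mol in the last step, apart from the standard state.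

With the ring closure on one side and the hydrogen shift on the other, adding zero-point energy moves the second reaction's barrier by -3.1 and the first reaction's by -1.9 kcal/mol: the second reaction's step is the lower by 1.2 kcal/mol. Recall the bonds to hydrogen counted off the two reactants; in the calculation above 2,500 cm-1 the first reaction has five modes in the reactant and five at the saddle point, the second six and five; in both the first count equals the number of bonds to hydrogen atoms. C7-H7 breaks and C11-H7 forms in the hydrogen shift, and the modes above 2,500 cm-1 move the first reaction's barrier by +0.4 and the second's by -4.4 kcal/mol: the second reaction's part is the lower by 4.8 kcal/mol; all other modes together move the first's by -2.3 and the second's by +1.3 kcal/mol. Ring closure against hydrogen shift: as in 79 of 100 pairs of this kind, the reaction with a hydrogen among the atoms whose bonds form or break has the lower zero-point step. The modes above 2,500 cm-1 are the stretches of the bonds to hydrogen; in the second reaction the hydrogen whose bond breaks has no such stretch at the saddle point, and that stretch's zero-point energy comes off the barrier. Next, the ring closure beside its relatives: among the 665 reactions from one molecule with no hydrogen among the atoms whose bonds form or break, whose changing bonds close a ring of three, the zero-point step has a median of -1.8 and its first and last tenth at -2.6 and -1.0 kcal/mol: the first reaction's, -1.9 kcal/mol, lies between these two tenths. For the hydrogen that goes from C7 to C11, the second reaction's zero-point step, -3.1 kcal/mol, lies between the first and the last tenth of the 830 reactions from one molecule, where a hydrogen goes from carbon to carbon: median -3.7, first and last tenth -5.2 and -2.7 kcal/mol. Back to the opening question of ring closure against hydrogen shift: in electronic energy the second reaction's barrier is the higher by 1.3 kcal/mol; in free energy (low modes after Grimme, 1 M) the two lie within 1.0 kcal/mol of each other: the gap has closed to within that mark.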